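`O[NH:4][C:3](=[O:6])[CH:2]=[CH2:1]`

Student: What does a hydroxy group on C2 do to this shift of nitrogen from the carbonyl carbon to the end of the alkene?

Tutor: Start with the one change. In the hydrogen member, `O[NH:4][C:3](=[O:6])[CH:2]=[CH2:1]`, C2 carries a hydrogen atom; in the hydroxy member, `O[C:2]([C:3](=[O:6])[NH:4]O)=[CH2:1]`, the same carbon carries a hydroxy group. Everything else is drawn alike. Now look at where C2 sits. The step is `O[NH:4][C:3](=[O:6])[CH:2]=[CH2:1]>>O[NH:4][CH2:1][CH:2]=[C:3]=[O:6]`: the bond N4-C1 forms and the bond N4-C3 breaks. C2 itself gains and gives up no bond to nitrogen. It is the atom between C1 and C3, bonded to both of them, and with N4 these three carbons make up the four-membered ring of the transition state. The carbonyl oxygen O6 stands outside that ring. The new group is therefore next to both carbon atoms that exchange the nitrogen.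

That leaves several things open. How high is each barrier? Which of the two bonds to N4 has come further at the top? What charge sits on C1 and on C3, the two neighbours of the changed position? Where does the step end?

For the energies a convention comes in: unless something else is named, an energy here is an electronic energy at ωB97M-V/def2-TZVP on geometries from B3LYP-D3(BJ)/def2-SVP in the gas phase, and a barrier is counted from the minimum at the reactant end of the path. On the barriers the calculation finds that from the hydrogen member to the hydroxy member the barrier in electronic energy above the minimum at the reactant end of the path at ωB97M-V/def2-TZVP//B3LYP-D3(BJ)/def2-SVP in the gas phase goes up by 4.8 kcal/mol, from 58.5 kcal/mol to 63.3 kcal/mol.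

Now the two transition states, and again a convention: charges are IAO charges and bond orders are Wiberg bond orders in the IAO basis, at B3LYP-D3(BJ)/def2-SVP. Take the bonds to nitrogen in each member. The computed bond orders say that at the transition state of the hydrogen member, N4-C3 is less advanced than N4-C1. Likewise, at the transition state of the hydroxy member, N4-C3 is less advanced than N4-C1. As for the place on the path, the transition state is early in both members. Setting the two side by side, the two members are about the same in the mean share of their change in bond order that the two forming and breaking bonds have made and the synchronicity, all at the transition state.

Next come the atoms beside the changed position. C3 is the carbon that N4 leaves, and there the charge on C3 at the transition state of the hydroxy member, 0.33 e, is more negative than that at the transition state of the hydrogen member, 0.37 e. The nitrogen itself carries -0.11 e on N4 at the transition state of the hydrogen member and -0.09 e on N4 at the transition state of the hydroxy member.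

Then the end of the step. The products are `[O:6]=[C:3]=[CH:2][CH2:1][NH:4]O` and `[O:6]=[C:3]=[C:2](O)[CH2:1][NH:4]O`, each with C3 doubly bonded to both C2 and O6, and in the calculation the reaction energy in electronic energy between the minima at the two ends of the path at ωB97M-V/def2-TZVP//B3LYP-D3(BJ)/def2-SVP in the gas phase for the hydroxy member, 23.8 kcal/mol, is higher than that for the hydrogen member, 12.9 kcal/mol.

One atom is left, C1, the methylene end that receives the nitrogen. For it, the charge on C1 at the transition state of the hydrogen member, -0.08 e, is more positive than that at the transition state of the hydroxy member, -0.13 e. Does the charge on C1 go along with the barrier in this pair?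

In this pair the lower barrier in electronic energy above the minimum at the reactant end of the path at ωB97M-V/def2-TZVP//B3LYP-D3(BJ)/def2-SVP in the gas phase goes with the less negative charge on C1 at the transition state.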